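`F/[CH:7]=[CH:1]/[CH:5]=[CH:8]/CCC[CH:3]=[CH2:2]`

On the chain as drawn, a fluorine atom sits on C7, at one end of the conjugated run C7, C1, C5, C8. C8, at the other end of that run, carries a three-carbon tether, and the tether ends at C3. C3 is double-bonded to C2, the terminal methylene end of the chain. The reaction as drawn is `F/[CH:7]=[CH:1]/[CH:5]=[CH:8]/CCC[CH:3]=[CH2:2]>>F[C@H:7]1[CH2:2][C@@H:3]2CCC[C@H:8]2[CH:5]=[CH:1]1`. As drawn, from left to right, this step is an intramolecular Diels-Alder reaction.

Two bonds form, C8-C3 and C7-C2. C5-C1 rises to a double bond, while C8-C5, C1-C7 and C3-C2 drop to single bonds. Read from the drawing, the product holds a six-membered ring fused to a five-membered ring. The ring fusion at the transition state of this path is trans. Charges are IAO charges and bond orders are Wiberg bond orders in the IAO basis.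

From these structures one would expect a single transition state with no intermediate, so the path should run in one stage. The forecaster reasoned that the short tether would hold C8 and C3 near each other. It argued that C8-C3 should change before C7-C2, since C8-C3 would also close the small ring. The forecaster judged that an alkene with no activating group and a diene with only a fluorine atom would offer little push-pull help, and it expected the barrier to reflect that. The forecaster reasoned that a clearly exothermic step needing rehybridization at four carbons should have its transition state in the middle of the path.

Here the level is B3LYP-D3(BJ)/def2-SVP in the gas phase, energies are told in electronic energy and a barrier is measured from the minimum at the reactant end of the path, save where something else is named. Take the two forming bonds, C8-C3 and C7-C2: at 4% of the stretch of the path in which the bonds change, the electronic energy at B3LYP-D3(BJ)/def2-SVP in the gas phase is 10.4 kcal/mol above the minimum at the reactant end of the path, with C8-C3 at 2.64 Å (bond order 0.06), C7-C2 at 2.68 Å (0.06).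

Where does the transition state lie? The transition state comes at 45% of the stretch of the path in which the bonds change. The blind forecast that the transition state would be central does not hold: the two forming bonds have made 35% of their change in bond order at the transition state, on average: by that measure (under 40% early, over 60% late) it is early; where it lies on the way, in per cent of the stretch, is another measure.

How high is the climb? The calculation gives a barrier of 24.1 kcal/mol above the minimum at the reactant end of the path, in electronic energy at ωB97M-V/def2-TZVP//B3LYP-D3(BJ)/def2-SVP in the gas phase. Beside it stands a barrier of 19.7 kcal/mol above the minimum at the reactant end of the path, in electronic energy at B3LYP-D3(BJ)/def2-SVP in the gas phase. The blind forecast of 27.0 kcal/mol for the barrier in electronic energy above the minimum at the reactant end of the path at B3LYP-D3(BJ)/def2-SVP in the gas phase proved 7.3 kcal/mol too high.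

Do C8-C3 and C7-C2 change together or one after the other? The blind forecast that C8-C3 would change before C7-C2 along the path does not hold: along the path C7-C2 and C8-C3 change together. In terms of the stretch itself, C8-C3 reaches half of its change at 55% of the stretch of the path in which the bonds change, and C7-C2 reaches half of its change at 54% of that stretch. As to the course of the path as a whole, the blind forecast that the path would run in one stage holds: the path runs in one stage.

Back on C8-C3 and C7-C2: at 74% of the stretch of the path in which the bonds change, the electronic energy at B3LYP-D3(BJ)/def2-SVP in the gas phase is 3.7 kcal/mol above the minimum at the reactant end of the path, with C8-C3 at 1.92 Å (bond order 0.76), C7-C2 at 1.91 Å (0.79). The path goes on beyond the point at 74% of that stretch: the energy there is still 40.1 kcal/mol above the minimum at the product end of the path. The step has a -36.4 kcal/mol reaction energy between the minima at the two ends of the path, in electronic energy at B3LYP-D3(BJ)/def2-SVP in the gas phase.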